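For later: the bonds to make and cut back in `[CH:2]#[N+:6][NH-:4].C[C:7]#[C:5]C#N>>C[c:7]1[nH:4][n:6][cH:2][c:5]1C#N` are these: C2-C5 and N4-C7 form, while C2-N6 and C5-C7 each drop to a double bond.

The step drawn here, read from left to right, is a 1,3-dipolar cycloaddition of a nitrile imine to an alkyne.

Left partner: `[CH:2]#[N+:6][NH-:4]` has three heavy atoms in a chain, C2, N6 and N4. C2 is the carbon end: it bears one hydrogen and is triple-bonded to N6. N6 is the middle atom, bears no hydrogen and carries the formal plus charge. N4 is the other end, singly bonded to N6; it bears one hydrogen and carries the formal minus charge, so the molecule as a whole is neutral.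

Right partner: `C[C:7]#[C:5]C#N` has its reacting triple bond between C7 and C5. C7 bears a methyl group and C5 bears a cyano group. That cyano group has a carbon-nitrogen triple bond of its own, which stays as drawn on both sides of the arrow.

Pairing of the ends, as drawn: the carbon end C2 goes to C5, the alkyne carbon with the cyano group, and the nitrogen end N4 goes to C7, the alkyne carbon with the methyl group. At the saddle point the reacting atoms C2, N6, N4, C7 and C5 form a ring of five atoms.

What is new in `C[c:7]1[nH:4][n:6][cH:2][c:5]1C#N` is a ring of five atoms with the two new bonds in it: C2 and N4 each still bear their hydrogen, C7 its methyl group and C5 its cyano group, N6 bears nothing beyond its two ring bonds, and the formal charges are gone.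

B3LYP-D3(BJ)/def2-SVP, gas phase, for energies, geometries and harmonic frequencies alike; in this class two molecules meet at the saddle point, and both barriers count from the separated molecules. Vibrations keep half a quantum each even at absolute zero: the zero-point energy; its change on the way to the saddle point goes into the barrier. The barrier goes from 5.6 kcal/mol in electronic energy to 6.8 kcal/mol with zero-point energy: by +1.2 kcal/mol. 108 reactions counted for the class: a median correction of +0.8 kcal/mol, four in five between +0.5 kcal/mol and +1.1 kcal/mol. For a further reaction of the class: its electronic barrier plus 0.8 kcal/mol, margin 0.3 kcal/mol: enough in at least four of five counted reactions. Here: 6.4 kcal/mol by the sum, 6.8 kcal/mol by the calculation: 0.4 kcal/mol apart, outside the margin.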